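`C=C[CH:4]=[CH2:6].C=[CH:8][O:9]N`

What does the group on C4 do to a four-atom transition state when it is changed from vinyl to 1-aminoethyl and everything else is kept?

The two reactions are `C=C[CH:4]=[CH2:6].C=[CH:8][O:9]N>>C=C[CH:4]([CH2:6][O:9]N)[CH:8]=C` and `CC(N)[CH:4]=[CH2:6].C=[CH:8][O:9]N>>C=[CH:8][CH:4](C(C)N)[CH2:6][O:9]N`. In both, the partner `C=[CH:8][O:9]N` is the same. Its vinyl carbon C8 is bonded to O9 in the reactant; in the product C8 is bonded to C4 and O9 to C6. Two bonds form, C4-C8 and C6-O9, and one breaks, C8-O9, while C4-C6 drops to a single bond. The reacting atoms form a ring of four atoms at the saddle point. The varied group sits directly on C4, an atom that gains a bond; it is next to C6 and further off from O9. In `C=CC=C` the group is a second vinyl unit, in `C=CC(C)N` a saturated carbon bearing a methyl and an amino group.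

Three questions are open. How high is each barrier? Which bond lengths at the saddle point respond to the change? Where does each step come out in energy?

On conventions, what follows is electronic energy at B3LYP-D3/TZVP in the gas phase wherever nothing else is named, with each barrier counted from the separate reactants, each as the data set optimised it on its own. The energies are the RGD1 data set's own, at B3LYP-D3/TZVP; the set assigned each saddle point to its reaction with a trained classifier and reports no path followed from any of them at a DFT level; bond orders and charges are ours, at B3LYP-D3(BJ)/def2-SVP on the data set's geometries. For the barrier, the computed result is that from the vinyl member to the 1-aminoethyl member the barrier in electronic energy at B3LYP-D3/TZVP in the gas phase (above the separate reactants, each as the data set optimised it on its own) goes down by 1.5 kcal/mol, from 65.6 kcal/mol to 64.1 kcal/mol.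

The group stands on C4. The bond to ask about next is C4-C8, the new carbon-carbon bond. The optimised structures show that C4-C8 at the transition state of the 1-aminoethyl member, 1.77 Å, is shorter than C8-C4 at the transition state of the vinyl member, 1.88 Å. Next comes the other new bond, at the neighbouring carbon: C6-O9 at the transition state of the 1-aminoethyl member, 1.95 Å, is longer than O9-C6 at the transition state of the vinyl member, 1.87 Å. For the breaking bond, O9-C8 at the transition state of the vinyl member, 1.67 Å, is longer than C8-O9 at the transition state of the 1-aminoethyl member, 1.61 Å.

Lengths of different kinds of bond are awkward to set against each other, and bond orders serve here; by bond order is meant the Wiberg bond order in the IAO basis, at B3LYP-D3(BJ)/def2-SVP on the data set's geometries. Within the 1-aminoethyl member, C4-C8 is further along than C6-O9 at the transition state of the 1-aminoethyl member, and at the transition state of the 1-aminoethyl member, C8-O9 is less advanced than C4-C8. How evenly do the three bonds change in each case? In the calculation, the synchronicity at the transition state of the 1-aminoethyl member, 0.81, is smaller than that at the transition state of the vinyl member, 0.92. On the overall position, the mean share of their change in bond order that the three forming and breaking bonds have made at the transition state of the vinyl member, 50%, and that at the transition state of the 1-aminoethyl member, 49%, are about the same, and the transition state is central in both members.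

What remains is the product side of each step: the reaction energy in electronic energy at B3LYP-D3/TZVP in the gas phase (between the molecules of the two sides, each as the data set optimised it on its own) for the vinyl member, -10.2 kcal/mol, is higher than that for the 1-aminoethyl member, -16.5 kcal/mol.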